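Looking at `CC1[CH2:7][CH:8]=[CH:9][CH2:3]1` next to `CC1[CH:7]=[CH:8][CH:9]=[CH:3]1` and `[H][H]`, the forecaster thought of a ring that hands over two hydrogens at once. The drawn structures say which bonds are involved. C7-H7 breaks and C3-H3 breaks, while H7-H3 forms. C7 and C3 are the two ring carbons on either side of the double bond C8-C9, and both are joined to the carbon that carries the methyl group. In the product the ring holds two double bonds, C7-C8 and C9-C3, and the bond between them is drawn single.

The forecaster reasoned that the electrons would move around a closed loop, so that no radical intermediate should be needed. It reasoned that two strong bonds from carbon to hydrogen would have to stretch in the same motion, and that the new diene and the hydrogen molecule should repay only part of what is lost. The forecaster concluded that the reaction should cost energy overall and that the climb should be a high one. The forecaster judged that the methyl group should matter little, since it was thought to be out of conjugation with the growing diene and away from both reacting carbons. A barrier like that of the ring lacking the methyl group was therefore expected.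

On geometry, the forecaster argued that the two hydrogens should be nearly equivalent, so that both breaking bonds should be stretched to the same length at the top of the climb. The forecaster pictured the two hydrogens already close to each other there. Since the reaction was expected to cost energy, the forecaster inferred that the top of the climb should look like the products.

Now to the calculation, geometry first. The optimised saddle point has C7-H7 at 1.58 Å at the transition state, set against C7-H7 at 1.11 Å at the reactant end of the path. On this bond, the blind forecast of 1.50 Å for C7-H7 at the transition state is 0.08 Å shorter than the calculated value and counts as a hit. Its partner on the other side of the ring appears as C3-H3 at 1.58 Å. The forecast of 1.50 Å for C3-H3 is 0.08 Å shorter than the calculated value and counts as a hit. Between the two hydrogens the same structure shows H7-H3 at 0.98 Å, and the free molecule ends with H7-H3 at 0.76 Å at the product end of the path.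

The energy needs a convention: barriers are counted from the minimum at the reactant end of the path; unless something else is named they are given in electronic energy, in the gas phase, at ωB97M-V/def2-TZVP//B3LYP-D3(BJ)/def2-SVP. The climb comes out as a 63.3 kcal/mol barrier in electronic energy above the minimum at the reactant end of the path at ωB97M-V/def2-TZVP//B3LYP-D3(BJ)/def2-SVP in the gas phase. For that height, the blind forecast of 63.0 kcal/mol for the barrier in electronic energy above the minimum at the reactant end of the path at ωB97M-V/def2-TZVP//B3LYP-D3(BJ)/def2-SVP in the gas phase lies 0.3 kcal/mol under the calculated value and counts as a hit.

What remains is where the saddle point sits between the two ends of the path. A word on terms: by bond order is meant the Wiberg bond order in the IAO basis, by charge the IAO charge, at B3LYP-D3(BJ)/def2-SVP. In the computed bond orders, C7-H7 stands at 59% of its change in bond order at the transition state, and H7-H3 stands at 50% of its change in bond order. Over all of them, the three forming and breaking bonds have made 56% of their change in bond order on average. As to the position, the blind forecast that the transition state would be late does not hold: this is a central transition state.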